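What can be read off the drawing before any number is asked for? The reactant `C[C:5](O)=[C:4]=[CH:1][N+:3]#[C-:8]` is an allene. C5 carries a methyl group and a hydroxyl group and is double-bonded to C4, and C4 is double-bonded to C1. C1 holds one hydrogen and the isocyano group, attached through N3, with C8 as the terminal carbon bearing the formal negative charge. The product `C[C@:5](O)([C:8]#[N:3])[C:4]#[CH:1]` has four different groups on C5: methyl, hydroxyl, an ethynyl group and a cyano group that is now attached through C8.

Setting the two drawings side by side gives the list of changes. C1-N3 breaks. C5-C8 forms. C5-C4 drops to a single bond, and C4-C1 rises to a triple bond. The two-atom unit of N3 and C8 leaves one terminus of the three-carbon chain and is bonded by its other atom at the opposite terminus, so the reacting atoms C1, N3, C8, C5 and C4 close a ring of five atoms at the transition state.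

What has to be known next is how tightly that unit is held at the saddle point. The calculation gives 2.44 Å for C1-N3 and 2.54 Å for C5-C8 at the transition state. Against what do these distances stand? The optimised geometries give C1-N3 at 1.39 Å in the reactant as the data set optimised it, and for the new bond C5-C8 at 1.49 Å in the product as the data set optimised it.

Distances alone do not say how much bonding remains, and for that a definition is needed: by bond order is meant the Wiberg bond order in the IAO basis, by charge the IAO charge, at B3LYP-D3(BJ)/def2-SVP on the data set's geometries. The calculation then gives C1-N3 with a bond order of 0.13 at the transition state and C5-C8 with a bond order of 0.16. How far has each come? On the breaking bond, C1-N3 stands at 89% of its change in bond order; on the forming bond, C5-C8 stands at 16% of its change in bond order. At the transition state, C5-C8 is less advanced than C1-N3. What does the carbon chain look like at that point? The calculation gives C5-C4 with a bond order of 1.24 at the transition state and C4-C1 with a bond order of 2.46.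

With both contacts to the chain at these bond orders, where does the charge sit? In the reactant the calculation puts a charge of -0.10 e on N3 in the reactant as the data set optimised it and a charge of -0.07 e on C8. At the transition state it puts a charge of -0.38 e on N3 at the transition state and a charge of -0.30 e on C8, and on the chain a charge of 0.42 e on C5.

Does the saddle point look like one side or the other? Counted over both bonds, on average the two forming and breaking bonds stand at 52% of their change in bond order, and the saddle point is central.

Only now does the question of height make sense, and it needs its convention stated: what follows is electronic energy with zero-point energy at B97-D3/def2-mSVP in the gas phase wherever nothing else is named, with each barrier counted from the reactant as the data set optimised it. The data set of Grambow, Pattanaik and Green reports no path followed down from this saddle point; it checked that the motion of the imaginary mode fits the bonds that change; the energies at B97-D3/def2-mSVP are the set's, and the bond orders, the charges and any energy named at B3LYP-D3(BJ)/def2-SVP are ours, on the set's geometries. The data set lists this step in the opposite direction: the side told here as the reactant is the one that it lists as the product, and the barrier told here is counted from the data set's own energies of the saddle point and of that side. For the climb the calculation gives a barrier of 57.5 kcal/mol in electronic energy with zero-point energy at B97-D3/def2-mSVP in the gas phase (above the reactant as the data set optimised it). How do the two sides compare? The calculation gives a -3.5 kcal/mol reaction energy in electronic energy with zero-point energy at B97-D3/def2-mSVP in the gas phase (between the two sides as the data set optimised them). For the way back it gives a 61.0 kcal/mol reverse barrier in electronic energy with zero-point energy at B97-D3/def2-mSVP in the gas phase (above the product as the data set optimised it).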